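The reactant `C=[C:3]([CH:8]=O)/[C:2](O)=[CH:9]\N` carries four kinds of group around its reacting atoms. C3 is part of a terminal methylene double bond and holds the formyl carbon C8. Its neighbour C2 bears a hydroxyl group and is drawn with a double bond to C9, and C9 in turn bears an amino group and one hydrogen. C3, C2 and C9 thus make a chain of three carbons, with the formyl group attached at one terminus of that chain.

Both channels move the formyl group across this chain. Written out for channel 1, the change is `C=[C:3]([CH:8]=O)/[C:2](O)=[CH:9]\N>>C=[C:3]=[C:2](O)[C@@H:9](N)[CH:8]=O`. C3-C8 breaks and C8-C9 forms. C2-C9 drops to a single bond, and C2-C3 rises to a double bond. In the product C3 holds two double bonds in a row, one to the methylene carbon and one to C2, and C9 has four different substituents: the amino group, the hydrogen, the formyl group and C2. The four reacting atoms C8, C3, C2 and C9 close a ring of four atoms at the saddle point in each channel. The list of changing bonds is the same for both. The drawn products differ in one respect: channel 1 gives `C=[C:3]=[C:2](O)[C@@H:9](N)[CH:8]=O`, with the configuration at C9 specified, and channel 2 gives `C=C=C(O)C(N)C=O`, drawn without it. The two channels are nonetheless one and the same reaction, which gives both enantiomers, and any gap between their numbers comes only from the shapes of the structures computed, not from the stereo mark drawn. Two saddle points were located for what is, bond for bond, one formyl shift.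

Three questions are open. How long are the two bonds to C8 at each saddle point? How far has each come in bond order? How high does each saddle point lie?

On the distances, the calculation gives for channel 1 that C8-C9 at the transition state of channel 1, 1.91 Å, and C3-C8, 1.93 Å, are about the same. For channel 2 it gives that C8-C9 at the transition state of channel 2, 2.01 Å, and C3-C8, 2.03 Å, are about the same. The migrating carbon is thus held by two partial bonds in each picture.

For the second question, bond orders are Wiberg bond orders in the IAO basis, at B3LYP-D3(BJ)/def2-SVP on the data set's geometries. In channel 1, C8-C9 stands at 54% of its change in bond order at the transition state of channel 1, and C3-C8 stands at 53% of its change in bond order. The calculation finds that C8-C9 and C3-C8 are about equally far along at the transition state of channel 1. In channel 2, C8-C9 stands at 42% of its change in bond order at the transition state of channel 2, and C3-C8 stands at 58% of its change in bond order. On the position of the two saddle points between the two sides, the transition state is central in both channels.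

The energies come next, and what follows is electronic energy at B3LYP-D3/TZVP in the gas phase wherever nothing else is named, with each barrier counted from the reactant as the data set optimised it on its own. The energies are the RGD1 data set's own, at B3LYP-D3/TZVP; the set assigned each saddle point to its reaction with a trained classifier and reports no path followed from any of them at a DFT level; bond orders and charges are ours, at B3LYP-D3(BJ)/def2-SVP on the data set's geometries. For the heights the calculation finds that the barrier in electronic energy at B3LYP-D3/TZVP in the gas phase (above the reactant as the data set optimised it on its own) on channel 1, 68.4 kcal/mol, and that on channel 2, 68.8 kcal/mol, are about the same. For the two sides of the reaction it finds that the reaction energy in electronic energy at B3LYP-D3/TZVP in the gas phase (between the molecules of the two sides, each as the data set optimised it on its own) on channel 1, 22.1 kcal/mol, and that on channel 2, 22.1 kcal/mol, are about the same.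

The verdict on the two saddle points is brief: the barrier in electronic energy at B3LYP-D3/TZVP in the gas phase (above the reactant as the data set optimised it on its own) of channel 2 and that of channel 1 lie 0.4 kcal/mol apart, which counts as about the same. By the calculated barriers, channel 1 and channel 2 lie too close to rank, and as they are the same reaction, no choice between products is at stake.

What then sets the two saddle points apart? The forming bond is taken up here. According to the calculation, C8-C9 at the transition state of channel 1, 1.91 Å, is shorter than that bond at the transition state of channel 2, 2.01 Å. The breaking bond gives a parallel result: C3-C8 at the transition state of channel 1, 1.93 Å, is shorter than that bond at the transition state of channel 2, 2.03 Å. In terms of bond order, the share of its change in bond order that C8-C9 has made at the transition state of channel 2, 42%, is smaller than that at the transition state of channel 1, 54%.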